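In `[CH:4]#[N+:3][CH2-:5].CCS[CH:2]=[CH2:9]>>CCS[C@H:2]1[CH:4]=[N:3][CH2:5][CH2:9]1`, which bonds have to be made and which broken?

As drawn, from left to right, this step is a 1,3-dipolar cycloaddition of a nitrile ylide to an alkene. Two bonds form, C4-C2 and C5-C9, and none is lost outright. C2-C9 drops to a single bond, and the carbon-nitrogen triple bond of the ylide becomes a double bond. The ylide is a chain of three heavy atoms: C4, bearing one hydrogen, then N3 with a positive formal charge, then C5, a methylene end with a negative formal charge. The alkene is ethyl vinyl sulfide: C2 bears one hydrogen and the sulfur of the ethylthio group, and C9 is a methylene end. The product is a neutral five-membered ring of C2, C4, N3, C5 and C9. There C2 is a stereocentre, drawn with one configuration.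

The geometries come from B3LYP-D3(BJ)/def2-SVP and stay the same at both levels; a reaction energy is the difference between the separate, relaxed molecules of the two sides; the comparison is of electronic energies in the gas phase. For this step the calculation gives a reaction energy of -70.3 kcal/mol at B3LYP-D3(BJ)/def2-SVP and of -65.9 kcal/mol at B3LYP-D3(BJ)/def2-TZVP, a shift of +4.4 kcal/mol. In this class, with 262 steps counted, the shift has a median of +4.9 kcal/mol, eight of ten from +4.1 kcal/mol to +5.8 kcal/mol; this step, one of those counted, lies inside that span. For a further step in this class, the estimate of the reaction energy at B3LYP-D3(BJ)/def2-TZVP is the value at B3LYP-D3(BJ)/def2-SVP plus 4.9 kcal/mol, with a margin of 0.9 kcal/mol, that span's farthest reach from its median; such a margin covers the move from one level to the other and says nothing of the error left at the second. This step by the rule: -70.3 kcal/mol plus 4.9 kcal/mol comes to -65.4 kcal/mol; the value computed at B3LYP-D3(BJ)/def2-TZVP is -65.9 kcal/mol; the two values lie 0.5 kcal/mol apart, inside the margin. This step's reaction energy is better taken from ωB97M-V/def2-TZVP, which on the same geometries gives -76.2 kcal/mol.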